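Student: How high is the barrier when dihydrogen adds across the ends of this conjugated imine, and what does the transition state look like?

Tutor: Let us begin where a forecaster began who saw only the drawn structures. The forecaster thought at once of the cost of splitting dihydrogen. It reasoned that the bond between the two hydrogen atoms would be the dominant expense, since neither a metal nor a polar helper is at hand. The forecaster argued that the nitrogen end should ease matters somewhat, because the hydrogen going to nitrogen could take on protic character while the one going to carbon could take on hydridic character. It thought that the central carbon of the cumulated unit should accept a hydrogen readily, since the remaining double bond would end up conjugated with the new one. Even so, the forecaster expected a demanding climb. The forecaster judged that the step should release energy, so the transition state should not come late. It pictured both new bonds as still long there and guessed a central transition state, with the bond to carbon expected to be the longer of the two new bonds.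

Now the structures themselves. The reaction is `[H]/[N:5]=[C:1](\C)[CH:4]=[C:9]=C.[H][H]>>C=[CH:9]/[CH:4]=[C:1](/C)[NH2:5]`, and partner A is `[H][H]`, which bears Ha and Hb, and partner B is `[H]/[N:5]=[C:1](\C)[CH:4]=[C:9]=C`, which bears C1, C4, N5 and C9. Read off the drawing, C9-Hb forms, N5-Ha forms and Ha-Hb breaks. C1-N5 drops to a single bond, C1-C4 rises to a double bond, and C4-C9 drops to a single bond. The reacting atoms form a ring of six atoms at the transition state, and the path runs in one stage.

Geometry comes next, beginning at the carbon end. The optimised saddle point has a C9-Hb distance of 1.72 Å at the transition state. The forecast of 1.55 Å for C9-Hb was 0.17 Å too short. At the nitrogen end the same structure shows an N5-Ha distance of 1.50 Å. On that distance, the forecast of 1.42 Å for N5-Ha was 0.08 Å too short, which counts as a hit. Dihydrogen itself goes from an Ha-Hb distance of 0.77 Å at the reactant end of the path to an Ha-Hb distance of 0.91 Å at the transition state.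

How much does it cost to reach this point? A word on conventions is needed: what follows is electronic energy at ωB97M-V/def2-TZVP on geometries from B3LYP-D3(BJ)/def2-SVP in the gas phase wherever nothing else is named, with each barrier counted from the complex of the two partners. The calculation finds a 28.0 kcal/mol barrier in electronic energy above the complex of the two partners at ωB97M-V/def2-TZVP//B3LYP-D3(BJ)/def2-SVP in the gas phase. The blind forecast of 39.0 kcal/mol for the barrier in electronic energy above the complex of the two partners at ωB97M-V/def2-TZVP//B3LYP-D3(BJ)/def2-SVP in the gas phase was 11.0 kcal/mol too high. Beyond the saddle point lies the product, with a reaction energy of -47.0 kcal/mol in electronic energy between the minima at the two ends of the path at ωB97M-V/def2-TZVP//B3LYP-D3(BJ)/def2-SVP in the gas phase.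

What remains is how far the bonds have come at the saddle point. For this, by bond order is meant the Wiberg bond order in the IAO basis, by charge the IAO charge, at B3LYP-D3(BJ)/def2-SVP. In these terms, on average the three forming and breaking bonds stand at 33% of their change in bond order at the transition state. As to where the saddle point lies along the path, the blind forecast that the transition state would be central does not hold: this is an early transition state.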